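`c1ccc(Cc2cc[c:9]([N+:8]#[C-:1])cc2)cc1`

The exam question asks how high the barrier is, how long the two changing bonds to C9 are at the saddle point and what kind of transition state the step `c1ccc(Cc2cc[c:9]([N+:8]#[C-:1])cc2)cc1>>c1ccc(Cc2cc[c:9]([C:1]#[N:8])cc2)cc1` passes through.

The forecaster pictured the aryl carbon C9 migrating from the nitrogen end to the carbon end of the cyano unit in one concerted step. It thought that C9 would pass through a triangular arrangement side-on to an intact carbon-nitrogen triple bond. The forecaster reasoned that the pi system of the ring would ease this migration. The forecaster expected the para-benzyl group on the far side of the ring to add only a little to that help. A figure for the barrier in free energy was expected from these two thoughts alone. The forecaster expected both bonds to C9 to be long and comparable at the saddle point. The forecaster expected C9-C1 to be slightly longer than C9-N8. The forecaster judged that these nearly balanced lengths would make the transition state central.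

The drawing itself fixes what has to change. On the left stands a molecule of two six-membered rings joined by a methylene link. One ring is plain, and the other carries the methylene link and, para to it, the isocyano group. C9 is the ring carbon that bears this group and is bonded to N8, which carries the formal positive charge, while C1 at the end of the group carries the formal negative charge. On the right the same two rings and methylene link stand with C9 bonded to C1, and N8 is the terminal atom, with no formal charges left. So C9-N8 breaks and C9-C1 forms, while the triple bond of the unit is drawn on both sides.

As drawn, from left to right, this step is a rearrangement of an isocyanide to a nitrile. The path has a single stage.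

The first number to settle is the height of the climb. The level is ωB97M-V/def2-TZVP//B3LYP-D3(BJ)/def2-SVP in the gas phase and the energies are given in free energy (low modes after Grimme, 1 atm), unless something else is named; a barrier is counted from the minimum at the reactant end of the path. With the saddle point and the minima on both sides kept as optimised at B3LYP-D3(BJ)/def2-SVP, the barrier in free energy (low modes after Grimme, 1 atm) above the minimum at the reactant end of the path in the gas phase comes to 40.5 kcal/mol at B3LYP-D3(BJ)/def2-SVP, 36.8 kcal/mol at M06-2X/6-31G(d), 39.5 kcal/mol at PBE0-D3(BJ)/def2-SVP, 36.2 kcal/mol at PBE0-D3(BJ)/def2-TZVP and 35.5 kcal/mol at ωB97M-V/def2-TZVP. The blind forecast of 37.0 kcal/mol for the barrier in free energy (low modes after Grimme, 1 atm) above the minimum at the reactant end of the path at ωB97M-V/def2-TZVP//B3LYP-D3(BJ)/def2-SVP in the gas phase came out 1.5 kcal/mol too high, which counts as a hit. The step as a whole comes with a reaction energy in free energy (low modes after Grimme, 1 atm) between the minima at the two ends of the path at ωB97M-V/def2-TZVP//B3LYP-D3(BJ)/def2-SVP in the gas phase that comes to -19.7 kcal/mol.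

Next the geometry of the bond that breaks. At the reactant end the calculation has a C9-N8 distance of 1.38 Å at the reactant end of the path. The optimised structure of the transition state has a C9-N8 distance of 1.79 Å at the transition state. The forecast of 1.85 Å for C9-N8 came out 0.06 Å too long, which counts as a hit.

The forming bond is read from the other end of the path. The product end shows a C9-C1 distance of 1.43 Å at the product end of the path. The transition state shows a C9-C1 distance of 1.63 Å at the transition state. The forecast of 1.90 Å for C9-C1 came out 0.27 Å too long.

Bond orders are Wiberg bond orders in the IAO basis and charges are IAO charges, at B3LYP-D3(BJ)/def2-SVP. How far have the two bonds come at that point? The transition state carries a C9-C1 bond order of 0.70 at the transition state and a C9-N8 bond order of 0.44. C9-C1 stands at 63% of its change in bond order, and C9-N8 stands at 60% of its change in bond order. On average the two forming and breaking bonds stand at 61% of their change in bond order. The blind forecast that the transition state would be central does not hold: this is a late transition state.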